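`C=[C:4](O)[N:1](N)/[C:9](O)=[N:8]/C`

Two bonds to watch, C4-N8 and N1-C4: which has to be made and which broken? Read it off the drawing: `C=[C:4](O)[N:1](N)/[C:9](O)=[N:8]/C>>C=[C:4](O)[N:8](C)/[C:9](O)=[N:1]/N`. A carbon-nitrogen bond forms, a carbon-nitrogen bond breaks, a carbon-nitrogen single bond becomes a double bond and a carbon-nitrogen double bond becomes a single bond: this step and the other members of its class, steps that start from one molecule, taken from a public data set and computed anew, share this pattern of bonds. For the class it counts which bonds change and which of them share an atom, nothing else in the molecule; no member has more than 9 non-hydrogen atoms.

Start with the reactant, one open chain of atoms. What does C4 carry? A methylene end joined to it by a double bond, a hydroxyl group, and N1. And N1? Besides C4, it bears an amino group and C9. You will find a hydroxyl group on C9 as well, along with a double bond to N8, and N8 carries a methyl group. Now take the changes, all in the same step. C4-N8 forms and N1-C4 breaks, which gives C4 a new nitrogen partner. N1-C9 rises to a double bond, and C9-N8 drops to a single bond. Where do the reacting atoms stand at the saddle point? C4, N1, C9 and N8 make up a ring of four atoms there. In the product, N8 bears C4, C9 and its methyl group, while N1 bears the amino group and the double bond to C9.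

The two barriers told here count from the minimum at the reactant end of the path; in this class one molecule passes through the saddle point; all at B3LYP-D3(BJ)/def2-SVP in the gas phase, the geometries and harmonic frequencies too. Vibrations keep half a quantum each even at absolute zero: the zero-point energy; its change on the way to the saddle point goes into the barrier. This step's barrier is 65.4 kcal/mol in electronic energy and 62.9 kcal/mol with zero-point energy: a correction of -2.5 kcal/mol. Four in five of 76 counted steps of the class show a correction from -3.1 kcal/mol to -1.5 kcal/mol, median -2.2 kcal/mol; this step's correction lies inside that range. For a further step of the class: its electronic barrier less 2.2 kcal/mol, margin 0.9 kcal/mol: enough in at least four of five counted steps. 65.4 kcal/mol less 2.2 kcal/mol leaves 63.2 kcal/mol; computed: 62.9 kcal/mol; the gap, 0.3 kcal/mol, lies inside the margin.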